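The reaction `CO[B:4](OC)[C@H:1]1[CH:2]=[CH:9][C:3](CC#N)=[CH:5]1>>CO[B:4](OC)[C@@H:2]1[CH:1]=[CH:5][C:3](CC#N)=[CH:9]1` begins from a cyclopentadiene ring whose only saturated carbon, C1, bears a hydrogen and a dimethoxyboryl group attached through B4. Next to C1 stand C2 and C5, each with one hydrogen, and C3, bonded to C5 and C9, carries a cyanomethyl group. The step drawn here, read from left to right, is a [1,5]-sigmatropic shift of a boryl group around a cyclopentadiene ring. The two sides of this step are mirror images of one molecule, which a drawing without stereo marks does not show: the step is degenerate. In the reactant the ring holds two double bonds, C2-C9 and C3-C5, and C1 is joined by single bonds to C2 and C5. The B4-C1 bond breaks and the B4-C2 bond forms in the same step, so the boron passes between two neighbouring ring carbons. C1-C5 rises to a double bond and C9-C3 rises to a double bond; C2-C9 drops to a single bond and C3-C5 drops to a single bond. The product carries B4 and a hydrogen on C2, now the saturated ring carbon, and C1 bears a single hydrogen as a member of the new C1-C5 double bond. The geometries come from B3LYP-D3(BJ)/def2-SVP; the barriers, electronic energies in the gas phase, count from the reactant at its lowest located minimum. +0.2 kcal/mol: by so much this step's barrier moves from B3LYP-D3(BJ)/def2-SVP, 14.8 kcal/mol, to ωB97M-V/def2-TZVP, 15.0 kcal/mol. Computed alike, 92 steps of its class show a median move of -0.7 kcal/mol; eight of ten moves range from -2.2 kcal/mol to +0.2 kcal/mol: this step lies at the upper edge of that span. A median move of -0.7 kcal/mol is less than the scatter around it: the allowance counts for more than the median; for a next step computed alike expect the barrier at ωB97M-V/def2-TZVP within 1.5 kcal/mol of its barrier at B3LYP-D3(BJ)/def2-SVP plus the class's median: no fewer than eight of ten counted steps lay within the allowance. This step's own barriers, 14.8 kcal/mol at B3LYP-D3(BJ)/def2-SVP and 15.0 kcal/mol at ωB97M-V/def2-TZVP, differ by 0.2 kcal/mol; the median puts the sum at 14.1 kcal/mol, a distance of 0.9 kcal/mol: within the allowance; on this step the median added makes the miss larger, not smaller. This step is itself among the 92 steps counted.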